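Study note: one reaction, one saddle point. The reacting atoms and what sits on them, as drawn: `COC(=O)[C:1](C#N)=[N+:7]=[N-:8].CCS(=O)(=O)[C:6]#[N:3]>>CCS(=O)(=O)[C:6]1=[N:3][N:8]=[N:7][C@@:1]1(C#N)C(=O)OC`. The step drawn here, read from left to right, is a 1,3-dipolar cycloaddition of a diazo compound to a nitrile.

Diazo partner. C1 carries a methyl ester group and a cyano group, both attached through their carbon atoms, and it has no hydrogen. C1 is double-bonded to N7, which bears the formal plus charge, and N7 is double-bonded to the end atom N8, which bears the formal minus charge. The reacting chain is therefore three atoms in a row: C1, N7, N8.

Nitrile partner. C6 is triple-bonded to N3, and its one other bond goes to the sulfur of an ethylsulfonyl group: a sulfur with two oxygens and an ethyl group. N3 has no other substituent. The two reacting atoms here are C6 and N3, and the sulfonyl group sits directly on C6.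

Now the pairing as drawn. C1-C6 forms, joining the carbon with the ester and cyano groups to the carbon with the sulfonyl group. N8-N3 forms, joining the end of the diazo chain to the nitrile nitrogen. These are the two new bonds. C1-N7 drops to a double-free single bond, and C6-N3 drops to a double bond. N7-N8 is drawn double on both sides of the arrow. The ester, cyano and sulfonyl groups keep their own bonds as drawn, and every atom of both molecules stands in the product.

What is new in the product is the ring through C1, C6, N3, N8 and N7, which carries no formal charges. C1 is now a stereocentre, bearing the ester and cyano groups beside its two ring bonds, and C6 bears the sulfonyl group.

In this class two molecules meet at the saddle point; level, geometries and harmonic frequencies: B3LYP-D3(BJ)/def2-SVP; ideal gases, 298.15 K, 1 atm each; barriers count from the separated molecules. The Gibbs free energy of activation is the electronic barrier plus the changes in zero-point energy and thermal enthalpy, plus the entropy term, which is minus the temperature times the change in entropy. This reaction's barrier: 11.6 kcal/mol in electronic energy, 26.1 kcal/mol in free energy; the correction is +14.5 kcal/mol. Two molecules become one unit at the saddle point, so free motion turns into vibration: the entropy term alone comes to +14.3 kcal/mol. 47 reactions of the class are counted: their median correction is +13.9 kcal/mol, and four of five run from +12.7 kcal/mol to +14.6 kcal/mol; here it lies inside that range. A margin of 1.2 kcal/mol around the electronic barrier plus 13.9 kcal/mol took in at least four in five of these reactions: keep it for a further reaction. 11.6 kcal/mol plus 13.9 kcal/mol makes 25.5 kcal/mol; computed: 26.1 kcal/mol; the gap, 0.6 kcal/mol, lies inside the margin. On the same geometries the more reliable ωB97M-V/def2-TZVP gives this step an electronic barrier of 20.1 kcal/mol.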